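Bonds to make and break, from the labels in `C[N+:6](=[CH2:5])[N-:2]C(=O)c1ccccc1.CS[C:3]#[CH:8]>>CS[C:3]1=[CH:8][N:2](C(=O)c2ccccc2)[N:6](C)[CH2:5]1`: C5-C3 and N2-C8 are the two new bonds, and no bond breaks outright.

The step drawn here, read from left to right, is a 1,3-dipolar cycloaddition of an azomethine imine to an alkyne.

Left side, two molecules. The azomethine imine `[CH2:5]=[N+:6](C)[N-:2]C(=O)c1ccccc1` has a three-atom chain running from C5 through N6 to N2. C5 is a methylene end, double-bonded to N6. N6 carries the formal positive charge and a methyl group; N2 carries the formal negative charge and a benzoyl group, attached through its carbonyl carbon. The alkyne `[CH:8]#[C:3]SC` is terminal: C8 bears a hydrogen and C3 a methylthio group, attached through sulfur.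

Right side, one molecule: `CS[C:3]1=[CH:8][N:2](C(=O)c2ccccc2)[N:6](C)[CH2:5]1`, with a new ring of five members. Both ends of the chain do the bonding: C5 bonds to C3, the alkyne carbon with the sulfur on it, and N2 bonds to C8, the alkyne carbon with the hydrogen. C5-N6 drops to a single bond, which leaves C5 as a ring methylene. The triple bond C3-C8 drops to a double bond. The formal charges on N6 and N2 are gone on the right, and both are neutral ring nitrogens there.

The two reaction energies told here are taken between the separate, relaxed molecules of the two sides, as the product side's energy less the reactant side's; in this class two molecules become one; energies, geometries and harmonic frequencies alike come from B3LYP-D3(BJ)/def2-SVP, gas phase. This step has an electronic reaction energy of -63.1 kcal/mol; with zero-point energy it stands at -58.7 kcal/mol: a correction of +4.4 kcal/mol. Zero-point energy is what vibrations hold even at absolute zero; one molecule made from two has more vibrations than the two had together. Over 22,029 computed steps of every class in which two molecules become one (up to 28 non-hydrogen atoms), the correction has a median of +4.5 kcal/mol, and four in five lie between +3.4 kcal/mol and +5.6 kcal/mol; a step of an unknown class can go by this: add 4.5 kcal/mol to its electronic reaction energy, give or take 1.1 kcal/mol. That count is mostly of cycloadditions, though, and a whole class of any kind can lie outside its margin. Within the class, over 137 counted steps, the correction has its median at +4.4 kcal/mol; +4.0 kcal/mol to +4.7 kcal/mol holds four of five; this step lies inside that range. The finer rule puts the reaction energy with zero-point energy of a further step of the class at its electronic reaction energy plus 4.4 kcal/mol, margin 0.4 kcal/mol, that range's farthest reach from its median; both margins are on the correction between the two kinds of energy, neither on the level's own error. For this step the coarser estimate is -58.6 kcal/mol, the computed value -58.7 kcal/mol: 0.1 kcal/mol away, inside the coarser rule's margin of 1.1 kcal/mol. The class's rule on this step: -63.1 kcal/mol plus 4.4 kcal/mol gives -58.7 kcal/mol, which is the computed value to the tenth; on this step the class's rule is the closer of the two.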